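The question is how high the barrier of this step stands, and what becomes of that number as the kind of energy, the level and the medium vary.

In `COC/[CH:7]=[N+:8]1/CCC(=O)[N-:9]1`, C7 carries a methoxymethyl group and a hydrogen and is double-bonded to the formally positive N8. N8 is bonded to the formally negative N9, and N9 sits next to the ring carbonyl carbon. In `C[N:1]=[CH2:5]`, N1 carries a methyl group and is double-bonded to C5, a methylene end. The step as drawn is `COC/[CH:7]=[N+:8]1/CCC(=O)[N-:9]1.C[N:1]=[CH2:5]>>COC[C@H:7]1[N:8]2CCC(=O)[N:9]2[N:1](C)[CH2:5]1`. Two bonds form, C7-C5 and N9-N1. C7-N8 drops to a single bond, and C5-N1 drops to a single bond. The product holds two five-membered rings that share a bond between two nitrogen atoms.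

As drawn, from left to right, this step is a 1,3-dipolar cycloaddition of an azomethine imine to an imine. This way round is one of two ways in which these two partners could add; calculation alone does not settle which way such partners take in an experiment.

The saddle point of this path has the endo shape. How high does it stand above the two separated molecules, and what does each further term do to that number?

The level is ωB97M-V/def2-TZVP//B3LYP-D3(BJ)/def2-SVP in the gas phase, the energies are given in electronic energy and a barrier is counted from the separated molecules, unless something else is named. On that basis the calculation finds a barrier of 23.8 kcal/mol above the separated molecules, in electronic energy at ωB97M-V/def2-TZVP//B3LYP-D3(BJ)/def2-SVP in the gas phase.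

Zero-point energy is the vibrational energy that a molecule keeps even in its lowest vibrational state. Counting that term, the saddle point comes out with a barrier of 26.1 kcal/mol above the separated molecules, in electronic energy with zero-point energy at ωB97M-V/def2-TZVP//B3LYP-D3(BJ)/def2-SVP in the gas phase. Enthalpy brings a barrier of 25.0 kcal/mol above the separated molecules, in enthalpy at ωB97M-V/def2-TZVP//B3LYP-D3(BJ)/def2-SVP in the gas phase. Free energy then brings a barrier of 39.6 kcal/mol above the separated molecules, in free energy (harmonic, 1 atm) at ωB97M-V/def2-TZVP//B3LYP-D3(BJ)/def2-SVP in the gas phase. The low modes, treated apart, give a barrier of 39.6 kcal/mol above the separated molecules, in free energy (low modes after Grimme, 1 atm) at ωB97M-V/def2-TZVP//B3LYP-D3(BJ)/def2-SVP in the gas phase. Turning to the other standard state, the calculation reaches a barrier of 37.7 kcal/mol above the separated molecules, in free energy (harmonic, 1 M) at ωB97M-V/def2-TZVP//B3LYP-D3(BJ)/def2-SVP in the gas phase. For the low-mode treatment on that standard state, the figure is a barrier of 37.7 kcal/mol above the separated molecules, in free energy (low modes after Grimme, 1 M) at ωB97M-V/def2-TZVP//B3LYP-D3(BJ)/def2-SVP in the gas phase.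

Other levels of theory come next: with the saddle point and the minima on both sides kept as optimised at B3LYP-D3(BJ)/def2-SVP, the barrier in electronic energy above the separated molecules in the gas phase comes to 16.1 kcal/mol at B3LYP-D3(BJ)/def2-SVP, 19.3 kcal/mol at PBE0-D3(BJ)/def2-TZVP, 18.4 kcal/mol at ωB97X-D/def2-SVP and 23.8 kcal/mol at ωB97M-V/def2-TZVP. Read as a shift, set against B3LYP-D3(BJ)/def2-SVP, PBE0-D3(BJ)/def2-TZVP//B3LYP-D3(BJ)/def2-SVP raises the barrier, counted from the separated molecules, by 3.2 kcal/mol; both barriers are in electronic energy in the gas phase. In the same way, set against B3LYP-D3(BJ)/def2-SVP, ωB97X-D/def2-SVP//B3LYP-D3(BJ)/def2-SVP raises the barrier, counted from the separated molecules, by 2.3 kcal/mol; both barriers are in electronic energy in the gas phase.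

The medium comes last: at B3LYP-D3(BJ)/def2-SVP, in electronic energy, a conductor-like polarizable continuum model of acetonitrile in place of the gas phase raises the barrier, counted from the separated molecules, by 2.5 kcal/mol, and at B3LYP-D3(BJ)/def2-SVP, in electronic energy, the SMD (solvation model based on density) continuum model of acetonitrile in place of the gas phase raises the barrier, counted from the separated molecules, by 1.2 kcal/mol. The second solvent comes through the same two models: at B3LYP-D3(BJ)/def2-SVP, in electronic energy, a conductor-like polarizable continuum model of toluene in place of the gas phase raises the barrier, counted from the separated molecules, by 1.4 kcal/mol, and at B3LYP-D3(BJ)/def2-SVP, in electronic energy, the SMD (solvation model based on density) continuum model of toluene in place of the gas phase raises the barrier, counted from the separated molecules, by 1.1 kcal/mol.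

The step closes with a -4.3 kcal/mol reaction energy between the minima at the two ends of the path, in electronic energy at B3LYP-D3(BJ)/def2-SVP in the gas phase. The same two minima give a -6.5 kcal/mol reaction energy between the minima at the two ends of the path, in electronic energy at ωB97M-V/def2-TZVP//B3LYP-D3(BJ)/def2-SVP in the gas phase.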